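`F/[CH:1]=[CH:2]/[CH:5]=[CH2:8].C[N:6]=[O:7]>>C[N:6]1[C@H:1](F)[CH:2]=[CH:5][CH2:8][O:7]1`

`[CH2:1]=[CH:2][CH:5]=[CH2:8].C[N:6]=[O:7]>>C[N:6]1[CH2:1][CH:2]=[CH:5][CH2:8][O:7]1`

As drawn, from left to right, either reaction is a hetero-Diels-Alder reaction of a diene with a heterodienophile.

In the fluoro member and the hydrogen member alike, the dienophile is the same nitroso compound, with a methyl group on N6 and a double bond between N6 and O7, and the diene is a chain of four carbons, C1, C2, C5 and C8, with double bonds at C1-C2 and C5-C8. In each reaction C1-N6 forms and C8-O7 forms. C1-C2 drops to a single bond, C5-C8 drops to a single bond, N6-O7 drops to a single bond, and C2-C5 rises to a double bond. The one change lies on C1, an atom that gains a bond: the fluoro member has a fluorine atom there, in place of a hydrogen atom in the hydrogen member. Each product is a six-membered ring of N6, C1, C2, C5, C8 and O7, and in the product of the fluoro member C1 is a stereocentre as drawn.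

At 1.0 kcal/mol or less a gap counts as too close to call; both members' barriers are counted from the separated molecules; the geometries come from the gas phase for both media; the numbers compared are electronic energies at B3LYP-D3(BJ)/def2-SVP.

For the fluoro member the barrier in the gas phase is 2.6 kcal/mol, for the hydrogen member it is 4.5 kcal/mol, a gap of 1.9 kcal/mol with the fluoro member as the lower.

In a conductor-like polarizable continuum model of toluene the barrier is 3.5 kcal/mol for the fluoro member and 5.2 kcal/mol for the hydrogen member, a gap of 1.7 kcal/mol with the fluoro member as the lower.

Between the gas phase and the conductor-like model of toluene the two barriers move by +0.9 kcal/mol (the fluoro member) and +0.7 kcal/mol (the hydrogen member); taken as the hydrogen member's barrier less the fluoro member's, the gap is +1.9 kcal/mol in the gas phase and +1.7 kcal/mol in the conductor-like model of toluene, a move of 0.2 kcal/mol.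

With 507 pairs of 515 reactions of this class counted, the same change of medium moves a barrier by 0.5 kcal/mol in the median and a pair's gap by 0.3 kcal/mol, sizes without sign; eight of ten gaps move by 0.7 kcal/mol or less; among the 355 pairs with a called gap in the gas phase the order is the same in the conductor-like model of toluene for 337, the other way round for none and too close to call for 18; this pair is one of those counted.

Should a further pair of this class come up, what the gap is in the gas phase serves as the estimate in the conductor-like model of toluene, and 0.7 kcal/mol is what eight of ten keep within; a single barrier moves further, though by less than twice as much: 0.5 kcal/mol in the median against 0.3 kcal/mol; none of these numbers says how accurate the continuum model is.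

Here the gap moves by 0.2 kcal/mol and so lies within the 0.7 kcal/mol that eight of ten keep; and the order stands: the lower barrier is the fluoro member's in the gas phase and in the conductor-like model of toluene.

How often such an estimate holds was counted on some computed cases of the class; for further cases it may hold less often.

On the same geometries the more reliable ωB97M-V/def2-TZVP gives gas-phase barriers of 11.6 kcal/mol for the fluoro member and 13.8 kcal/mol for the hydrogen member.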